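The step under study is `C/[N+:4]([CH2-:3])=[CH:5]/[C:7](C)=O.COCC[C:6]#[CH:2]>>COCC[C:6]1=[CH:2][CH2:3][N:4](C)[C@H:5]1[C:7](C)=O`. The step drawn here, read from left to right, is a 1,3-dipolar cycloaddition of an azomethine ylide to an alkyne. At one carbon end of the ylide, C5 bears one hydrogen and an acetyl group, whose carbonyl carbon is C7. At the other end, C3 is a methylene carbon with a formal negative charge. Between these ends stands N4, which carries a methyl group and a formal positive charge and is doubly bonded to C5. The alkyne is terminal: C2 bears one hydrogen, and C6 bears a methoxyethyl chain whose ether oxygen lies two carbons away from C6. Two bonds form: C5-C6 joins the acetyl-bearing end of the ylide to the chain-bearing alkyne carbon, and C3-C2 joins the methylene end to the hydrogen-bearing alkyne carbon. C6-C2 is drawn as a triple bond in the alkyne and as a double bond in the product, and N4-C5 goes from a double bond to a single bond. The product contains a five-membered ring with one nitrogen, and N4 bears no formal charge there. C5 is a stereocentre in the product, drawn as one enantiomer. The structures are the gas-phase ones throughout, and a solvent model is laid on them in single-point calculations; each barrier stands above the separated molecules; the barriers told here are electronic energies, all at B3LYP-D3(BJ)/def2-SVP. This step's barrier is 2.1 kcal/mol in the gas phase and 5.6 kcal/mol in a conductor-like polarizable continuum model of acetonitrile: a change of +3.5 kcal/mol. Taking the 208 counted steps of the class together, eight of ten shifts lie from +1.9 kcal/mol to +3.3 kcal/mol, around a median of +2.6 kcal/mol; this step is one of the counted; it lies above that span. If a further step of this class is in question, its barrier in the gas phase plus 2.6 kcal/mol stands for the one in the conductor-like model of acetonitrile; the margin on that is 0.7 kcal/mol, the farthest that the span runs from its median; the margin is as wide as the shift scatters in the class and says nothing of a model's accuracy. On the present step 2.1 kcal/mol plus 2.6 kcal/mol comes out at 4.7 kcal/mol, beside 5.6 kcal/mol computed in the conductor-like model of acetonitrile, so that 0.9 kcal/mol lies between the two, outside the margin; with nothing added the gap would be 3.5 kcal/mol.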